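The forecaster thought first of the shape of the transition state. That thought began from these structures: `C/[CH:8]=[CH:9]/[CH2:1][CH2:3]/[CH:4]=[CH:7]/c1cccc(F)c1>>C[C@H:8]([CH:9]=[CH2:1])[C@@H:7](c1cccc(F)c1)[CH:4]=[CH2:3]`. As drawn, from left to right, this step is a Cope rearrangement. As drawn, C1-C3 breaks and C8-C7 forms, while C9-C1 and C3-C4 each rise to a double bond and C8-C9 and C4-C7 each drop to a single bond. C8 carries a methyl group and C7 carries a meta-fluorophenyl group. At the saddle point the six reacting atoms of the ring lie roughly as in the boat form of cyclohexane, not as in its chair form.

What has to be settled, for someone holding only these drawings? Three things: the height of the barrier, the two distances at the saddle point, and the place of that point on the path. The forecaster reasoned that the boat form should carry an energy penalty. It reasoned that the aryl group should stabilize the partial radical or ionic character developing at C7, and that this would temper the penalty. The forecaster expected a central transition state because it judged the forming and breaking bonds similar in character. It thought that the aryl-bearing terminus would bind a little later, so that C8-C7 would remain the longer of the two distances at the saddle point.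

Each of these claims needs a number. Is there a genuine saddle point to begin with? The optimised structure has a single imaginary frequency of 373i cm-1. What moves in that mode? C8-C7 makes up 48% of the stretching of the two forming and breaking bonds in the imaginary mode, and C1-C3 makes up 52% of the stretching of the two forming and breaking bonds in the imaginary mode.

Now the height of the climb, and for that the terms must be fixed. The setting, unless another is named: electronic energy, ωB97M-V/def2-TZVP//B3LYP-D3(BJ)/def2-SVP, the gas phase, with a barrier measured from the minimum at the reactant end of the path. The calculation finds a barrier of 47.2 kcal/mol in electronic energy above the minimum at the reactant end of the path at ωB97M-V/def2-TZVP//B3LYP-D3(BJ)/def2-SVP in the gas phase. The blind forecast of 38.0 kcal/mol for the barrier in electronic energy above the minimum at the reactant end of the path at ωB97M-V/def2-TZVP//B3LYP-D3(BJ)/def2-SVP in the gas phase came out 9.2 kcal/mol too low. And how do the two ends of the path stand to each other? The full step comes to a reaction energy of 5.1 kcal/mol in electronic energy between the minima at the two ends of the path at ωB97M-V/def2-TZVP//B3LYP-D3(BJ)/def2-SVP in the gas phase.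

Next, the distances. How close have the two atoms of the new bond come at the saddle point? The geometry shows a C8-C7 distance of 2.34 Å at the transition state. The forecast of 2.30 Å for C8-C7 came out 0.04 Å too short, which counts as a hit. And the bond that must break? Its course runs from a C1-C3 distance of 1.55 Å at the reactant end of the path to a C1-C3 distance of 2.43 Å at the transition state. The forecast of 2.05 Å for C1-C3 came out 0.38 Å too short. The forecast that C8-C7 would remain the longer of the two distances does not hold: C1-C3 is the longer at the saddle point.

What has to be known next is how much bonding each distance carries. By bond order is meant the Wiberg bond order in the IAO basis, by charge the IAO charge, at B3LYP-D3(BJ)/def2-SVP. For the two bonds in question, the structure carries C8-C7 with a bond order of 0.34 at the transition state and C1-C3 with a bond order of 0.27. And the four ring bonds that shift between single and double? On the C9 side stand C9-C1 with a bond order of 1.56 and C8-C9 with a bond order of 1.41. On the C4 side stand C3-C4 with a bond order of 1.58 and C4-C7 with a bond order of 1.36.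

How much has each bond changed by the saddle point? C8-C7 stands at 36% of its change in bond order, and C1-C3 stands at 73% of its change in bond order. The two forming and breaking bonds have made 54% of their change in bond order on average, and the structure has a synchronicity of 0.66 at the transition state. Where on the path, then, does the transition state lie? The blind forecast that the transition state would be central holds: the transition state is central.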